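I start with the drawing: `CO[C:4]1=[C:10](C#N)[C:7](=[O:6])[C:5](=[O:1])[O:3]1>>CO[C:4]([C:10](C#N)=[C:7]=[O:6])=[O:3].[C-:5]#[O+:1]`.

C4 carries the methoxy group and C10 carries the cyano group. These two carbons are joined by the ring double bond. C7 carries O6 as a carbonyl oxygen, C5 carries O1 the same way, and O3 is the ring oxygen between C5 and C4. The ring has five atoms: O3, C4, C10, C7 and C5. C5 is bonded to O3 and C7 in the ring. Two bonds must break: O3-C5 and C5-C7. That frees C5 and O1 as a separate molecule, in which C5-O1 rises to a triple bond. In the open chain that remains, O3-C4 rises to a double bond, C10-C4 drops to a single bond and C7-C10 rises to a double bond. C4 then belongs to an ester group, with the methoxy group still on it. The step drawn here, read from left to right, is a loss of carbon monoxide from a furan-2,3-dione to an alpha-oxoketene.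

Now I take the saddle point of this step. It and the minima on both sides were optimised at B3LYP-D3(BJ)/def2-SVP. Every other level I use is a single point on those structures. How high is the barrier? How far does that number differ from level to level? What energy separates the two sides of the drawing? What follows is electronic energy at B3LYP-D3(BJ)/def2-SVP in the gas phase, with each barrier counted from the reactant at its lowest located minimum, wherever nothing else is named.

I take the shifts before the barriers. I begin with the dispersion term. At B3LYP-D3(BJ)/def2-SVP, in electronic energy, the D3(BJ) dispersion term moves the barrier, counted from the reactant at its lowest located minimum, by 0.3 kcal/mol: the two values count as about the same. Next I change the basis set alone. From B3LYP-D3(BJ)/def2-SVP to B3LYP-D3(BJ)/def2-TZVP//B3LYP-D3(BJ)/def2-SVP the barrier, counted from the reactant at its lowest located minimum, falls by 3.4 kcal/mol; both barriers are in electronic energy in the gas phase. Then I change the functional alone. From B3LYP-D3(BJ)/def2-SVP to PBE0-D3(BJ)/def2-SVP//B3LYP-D3(BJ)/def2-SVP the barrier, counted from the reactant at its lowest located minimum, rises by 6.1 kcal/mol; both barriers are in electronic energy in the gas phase. Finally I change functional and basis set at once. From B3LYP-D3(BJ)/def2-SVP to ωB97X-D/def2-TZVP//B3LYP-D3(BJ)/def2-SVP the barrier, counted from the reactant at its lowest located minimum, moves by 0.7 kcal/mol: the two values count as about the same; both barriers are in electronic energy in the gas phase.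

Now the barriers themselves, in the same order, with the geometry's own level in front. One set of structures, the saddle point and the minima on both sides as optimised at B3LYP-D3(BJ)/def2-SVP, gives a barrier in electronic energy above the reactant at its lowest located minimum in the gas phase of 18.8 kcal/mol at B3LYP-D3(BJ)/def2-SVP, 19.1 kcal/mol at B3LYP/def2-SVP, 15.4 kcal/mol at B3LYP-D3(BJ)/def2-TZVP, 24.9 kcal/mol at PBE0-D3(BJ)/def2-SVP and 19.5 kcal/mol at ωB97X-D/def2-TZVP.

One question stays open, the energy between the two sides. I keep the same order of levels here. The calculation assigns the step a 13.0 kcal/mol reaction energy in electronic energy between the separate, relaxed molecules of the two sides at B3LYP-D3(BJ)/def2-SVP in the gas phase. Next comes a 10.0 kcal/mol reaction energy in electronic energy between the separate, relaxed molecules of the two sides at B3LYP/def2-SVP//B3LYP-D3(BJ)/def2-SVP in the gas phase. Then comes a 6.6 kcal/mol reaction energy in electronic energy between the separate, relaxed molecules of the two sides at B3LYP-D3(BJ)/def2-TZVP//B3LYP-D3(BJ)/def2-SVP in the gas phase. The same two sides also carry a 20.8 kcal/mol reaction energy in electronic energy between the separate, relaxed molecules of the two sides at PBE0-D3(BJ)/def2-SVP//B3LYP-D3(BJ)/def2-SVP in the gas phase. The final value is a 7.6 kcal/mol reaction energy in electronic energy between the separate, relaxed molecules of the two sides at ωB97X-D/def2-TZVP//B3LYP-D3(BJ)/def2-SVP in the gas phase.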